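Student: How close can someone get to the transition state of this step from the structures alone?

Tutor: Let us take it patiently, one item at a time. The forecaster saw the structures, the bonds that change, the level, the medium and what was asked, and it saw no number from the calculation. The reaction in front of it was `O=Cc1cccc([C:3]#[N+:2][S-:6])c1.[CH:8]#[CH:9]>>O=Cc1cccc(-[c:3]2[n:2][s:6][cH:9][cH:8]2)c1`. As drawn, from left to right, this step is a 1,3-dipolar cycloaddition of a nitrile sulfide to an alkyne. Partner A is `O=Cc1cccc([C:3]#[N+:2][S-:6])c1`, which bears N2, C3 and S6, and partner B is `[CH:8]#[CH:9]`, which bears C8 and C9. In partner A, N2 stands between C3 and S6, and C3 carries a benzene ring with a formyl group. N2 bears a formal positive charge and S6 a formal negative one. C3-N2 is drawn as a triple bond, and so is C8-C9. The new bonds are C3-C8 and S6-C9. The product holds a five-membered ring.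

Now follow the forecaster's reasoning. The forecaster reasoned that nitrile sulfides were reactive, high-energy dipoles. It expected a strongly exergonic step, and it concluded that the transition state should come early with both new bonds still long. The forecaster reasoned that the carbon end of the dipole would form its bond better. It thought that a carbon-sulfur bond should be longer than a carbon-carbon bond at equilibrium. So it expected C3-C8 to be the shorter contact and S6-C9 to stay the longer one. The forecaster reasoned that joining two molecules should add an entropic penalty to the electronic barrier. It expected the formyl group to lower the result slightly at most.

Now we turn to the calculation, and the geometry comes first. The saddle point has a single imaginary frequency of 381i cm-1. The optimised structure has a C3-C8 distance of 2.28 Å at the transition state. The forecast of 2.25 Å for C3-C8 was 0.03 Å too short, which counts as a hit. On the sulfur side, the calculation places an S6-C9 distance of 2.78 Å, and the forecast of 2.50 Å for S6-C9 was 0.28 Å too short. For comparison, the product has a C3-C8 distance of 1.44 Å at the product end of the path and an S6-C9 distance of 1.72 Å.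

How far have the bonds come at that point? By bond order is meant the Wiberg bond order in the IAO basis, by charge the IAO charge, at B3LYP-D3(BJ)/def2-SVP. The saddle point has C3-C8 with a bond order of 0.24 at the transition state and S6-C9 with a bond order of 0.22. Beside them stand C3-N2 with a bond order of 2.15 and C8-C9 with a bond order of 2.70. C3-C8 has made 19% of its change in bond order, and S6-C9 has made 17% of its change in bond order. The two forming bonds have made 18% of their change in bond order on average. As for the position of the saddle point, the blind forecast that the transition state would be early holds: the saddle point is early. C3-C8 and S6-C9 are about equally far along at the transition state. The path runs in one stage. For the sulfur atom, the calculation shows a charge of -0.09 e on S6 at the reactant end of the path, then a charge of 0.04 e on S6 at the transition state.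

Next come the frontier orbitals of the two partners. Partner A has the HOMO of partner A at -6.0 eV at B3LYP-D3(BJ)/def2-SVP and the LUMO of partner A at -2.6 eV at B3LYP-D3(BJ)/def2-SVP. Partner B has the HOMO of partner B at -8.0 eV at B3LYP-D3(BJ)/def2-SVP and the LUMO of partner B at 1.0 eV at B3LYP-D3(BJ)/def2-SVP. Setting one against the other, the gap from the HOMO of partner A to the LUMO of partner B at B3LYP-D3(BJ)/def2-SVP, 7.0 eV, is larger than the gap from the HOMO of partner B to the LUMO of partner A at B3LYP-D3(BJ)/def2-SVP, 5.4 eV.

That leaves the energies. What follows is free energy (low modes after Grimme, 1 M) at ωB97X-D/def2-TZVP on geometries from B3LYP-D3(BJ)/def2-SVP in the gas phase wherever nothing else is named, with each barrier counted from the separated molecules. Over the whole step, the calculation gives a reaction energy in free energy (low modes after Grimme, 1 M) between the separate, relaxed molecules of the two sides at ωB97X-D/def2-TZVP//B3LYP-D3(BJ)/def2-SVP in the gas phase that comes to -74.7 kcal/mol.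

Then there is the cost of reshaping the partners, and what they get back from each other. The 12.7 kcal/mol of electronic energy to distort partner A, the 5.4 kcal/mol of electronic energy to distort partner B and the electronic interaction energy of -11.9 kcal/mol between them add up to the barrier of 6.2 kcal/mol in electronic energy above the separated molecules at B3LYP-D3(BJ)/def2-SVP in the gas phase. The electronic distortion energy of partner B at B3LYP-D3(BJ)/def2-SVP in the gas phase, 5.4 kcal/mol, is smaller than that of partner A, 12.7 kcal/mol.

The step then carries a barrier of 20.4 kcal/mol in free energy (low modes after Grimme, 1 M) above the separated molecules at ωB97X-D/def2-TZVP//B3LYP-D3(BJ)/def2-SVP in the gas phase. The blind forecast of 24.0 kcal/mol for the barrier in free energy (low modes after Grimme, 1 M) above the separated molecules at ωB97X-D/def2-TZVP//B3LYP-D3(BJ)/def2-SVP in the gas phase was 3.6 kcal/mol too high.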